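The forecaster saw the drawn structures, the bonds that change, the level and the medium; it saw no energy, no length and no bond order from the calculation. The reaction is `[H]/N=C(/C)[C:3](=[O:1])[C-:7]=[NH2+:9].[H][H]>>[H]/N=C(C)\[C:3]([OH:1])=[CH:7]/[NH2:9]`. To name the molecules, partner A is `[H]/N=C(/C)[C:3](=[O:1])[C-:7]=[NH2+:9]`, which bears O1, C3, C7 and N9, and partner B is `[H][H]`, which bears Ha and Hb. As drawn, C7 carries a formal negative charge and N9 a formal positive one, and C7 stands next to the carbonyl carbon C3, which bears O1. In the step C7-Hb forms, O1-Ha forms and Ha-Hb breaks. In the product O1 carries a hydroxyl hydrogen, C7 carries a hydrogen, and no formal charge remains.

The forecaster reasoned that the negative charge of the carbon skeleton would rest largely on O1, and that O1 could therefore take Ha as a proton. It reasoned that C7 could accept Hb as a hydride. The two ends were expected to polarise dihydrogen cooperatively, so that both new bonds would form while the bond between the two hydrogens breaks. For the barrier, the forecaster argued that this bond should be strong and hard to polarise, and that the approach should be constrained. Against that, the forecaster judged that both accepting atoms should be good at their tasks, and it expected these two considerations to settle the height of the barrier. At the saddle point Ha-Hb was expected to be stretched beyond its equilibrium length but not yet broken, and O1-Ha was expected to be still long. The forecaster thought that the energy released would push the saddle toward the reactant side, and that the need to stretch the hydrogen molecule would pull it back; on that balance it expected a central transition state.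

Geometry comes before energy. The free hydrogen molecule enters with Ha-Hb at 0.76 Å at the reactant end of the path. In the optimised saddle point the same bond appears as Ha-Hb at 0.88 Å at the transition state. On this length, the forecast of 1.00 Å for Ha-Hb is 0.12 Å longer than the calculated value and counts as a hit. The contact to oxygen is found as O1-Ha at 1.58 Å. The forecast of 1.30 Å for O1-Ha is 0.28 Å shorter than the calculated value. The third bond of the set is found as C7-Hb at 1.60 Å, and the saddle point has a single imaginary frequency of 857i cm-1.

The height of the saddle needs a convention: energies are given in electronic energy at ωB97M-V/def2-TZVP//B3LYP-D3(BJ)/def2-SVP in the gas phase, unless something else is named, and a barrier is counted from the complex of the two partners. Counted another way, the computation has a 12.5 kcal/mol barrier in electronic energy above the separated molecules at B3LYP-D3(BJ)/def2-SVP in the gas phase. From the convention just named, the calculation gives a 20.0 kcal/mol barrier in electronic energy above the complex of the two partners at ωB97M-V/def2-TZVP//B3LYP-D3(BJ)/def2-SVP in the gas phase. As to the height, the blind forecast of 24.0 kcal/mol for the barrier in electronic energy above the complex of the two partners at ωB97M-V/def2-TZVP//B3LYP-D3(BJ)/def2-SVP in the gas phase lies 4.0 kcal/mol over the calculated value. Beyond the saddle the path ends with a -51.0 kcal/mol reaction energy in electronic energy between the minima at the two ends of the path at ωB97M-V/def2-TZVP//B3LYP-D3(BJ)/def2-SVP in the gas phase.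

How far have the bonds come at the saddle? For the measure used, the charges are IAO charges and the bond orders are of Wiberg's kind, in the IAO basis, at B3LYP-D3(BJ)/def2-SVP. For the breaking bond, Ha-Hb has covered 39% of the way to its product bond order at the transition state. For the bond to carbon, C7-Hb has covered 31% of the way to its product bond order, and for the bond to oxygen, O1-Ha has covered 23% of the way to its product bond order. On average the three forming and breaking bonds stand at 31% of their change in bond order. Regarding the place of the saddle on the path, the blind forecast that the transition state would be central does not hold: this is an early transition state.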